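The forecaster saw the structures, the bonds that change, the level and the medium. It saw no number of the calculation. I start where it started, with the drawing.

The step as drawn: `COC(=O)[N-:8][N+:4](C)=[CH2:5].Brc1ccc([C:1]#[CH:9])cc1>>COC(=O)[N:8]1[N:4](C)[CH2:5][CH:9]=[C:1]1c1ccc(Br)cc1`.

The step drawn here, read from left to right, is a 1,3-dipolar cycloaddition of an azomethine imine to an alkyne.

Partner A is `[CH2:5]=[N+:4](C)[N-:8]C(=O)OC`, which bears N4, C5 and N8, and partner B is `[CH:9]#[C:1]c1ccc(Br)cc1`, which bears C1 and C9.

I read the atoms one at a time. N4 carries a methyl group and is doubly bonded to C5. N8 carries the negative charge and the ester group. C1 bears the bromine-bearing aryl ring, and C9 bears a hydrogen. Two bonds form: C5-C9 and N8-C1. C5-N4 drops to a single bond. C9-C1 ends as a double bond. The product holds a five-membered ring.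

Now I retell the forecaster's line. The forecaster reasoned that the electronic cost of distorting both partners should be modest. It reasoned that bringing two molecules together would carry a large entropic penalty. The forecaster concluded that the free energy of activation should rest on that penalty.

Then the two bonds. The forecaster judged C9 to be the more accessible and more polarizable end of the alkyne. It expected the electrophilic carbon C5 to engage C9 first. It expected N8-C1 to lag, with the aryl ring stabilising C1. It thought a carbon-nitrogen bond should be intrinsically shorter than a carbon-carbon bond. It thought that this should partly offset the lead in the raw distances. The forecaster inferred a separate length for each forming bond, with C5-C9 the shorter.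

One more item remains. The forecaster pictured both bonds as substantially but incompletely formed at the transition state. It concluded that the transition state should lie in the middle of the path.

I leave the forecast there and go to the calculation. I fix the terms first: the level is ωB97M-V/def2-TZVP//B3LYP-D3(BJ)/def2-SVP in the gas phase, the energies are given in free energy (low modes after Grimme, 1 atm) and a barrier is counted from the separated molecules, unless something else is named.

I begin with the frontier orbitals of the two molecules. The calculation sets a gap of 4.7 eV from the HOMO of partner A to the LUMO of partner B at B3LYP-D3(BJ)/def2-SVP. The opposite pairing has a gap of 4.9 eV from the HOMO of partner B to the LUMO of partner A at B3LYP-D3(BJ)/def2-SVP.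

Next I take the two ends of the path. Between them lies a reaction energy of -47.3 kcal/mol in free energy (low modes after Grimme, 1 atm) between the separate, relaxed molecules of the two sides at ωB97M-V/def2-TZVP//B3LYP-D3(BJ)/def2-SVP in the gas phase.

How high is the climb? The calculation gives a 20.4 kcal/mol barrier in free energy (low modes after Grimme, 1 atm) above the separated molecules at ωB97M-V/def2-TZVP//B3LYP-D3(BJ)/def2-SVP in the gas phase. The blind forecast of 24.0 kcal/mol for the barrier in free energy (low modes after Grimme, 1 atm) above the separated molecules at ωB97M-V/def2-TZVP//B3LYP-D3(BJ)/def2-SVP in the gas phase came out 3.6 kcal/mol too high.

I split the saddle point into its two molecules. Partner A comes first, with 8.4 kcal/mol of electronic energy to distort partner A into its transition-state shape at B3LYP-D3(BJ)/def2-SVP in the gas phase. Partner B comes next, with 7.2 kcal/mol of electronic energy to distort partner B into its transition-state shape at B3LYP-D3(BJ)/def2-SVP in the gas phase. Between the two distorted molecules I find an electronic interaction energy of -16.4 kcal/mol between the two distorted partners at the transition state at B3LYP-D3(BJ)/def2-SVP in the gas phase.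

I commit to the geometry now. The saddle point is a true one, with a single imaginary frequency of 347i cm-1. Of the stretching of the two forming bonds in the imaginary mode, C5-C9 makes up 87%.

The carbon end of the new ring is my next stop. The optimised structure has C5-C9 at 2.15 Å at the transition state. The forecast of 2.20 Å for C5-C9 came out 0.05 Å too long, which counts as a hit.

The nitrogen end comes with N8-C1 at 2.53 Å. The forecast of 2.40 Å for N8-C1 came out 0.13 Å too short, which counts as a hit.

For scale, I look at the finished ring. There I read C5-C9 at 1.51 Å at the product end of the path and N8-C1 at 1.43 Å.

Distances are one measure, and I want a second. The bond orders are of Wiberg's kind, in the IAO basis, at B3LYP-D3(BJ)/def2-SVP. The forming bonds stand at a bond order of 0.35 for C5-C9 at the transition state and a bond order of 0.16 for N8-C1. The drawn double bond and the drawn triple bond show a bond order of 1.40 for C5-N4 and a bond order of 2.50 for C9-C1.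

I turn these into progress. C5-C9 has made 34% of its change in bond order. N8-C1 has made 15% of its change in bond order. The two forming bonds have made 25% of their change in bond order on average. I also note a synchronicity of 0.61 at the transition state.

I finish with the look of the path. The path has a single stage. The blind forecast that the transition state would be central does not hold: this is an early transition state.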